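The bonds to be made in `O=[C:4]=[CH2:8].c1coc([C:9]#[CH:2])c1>>O=[C:4]1[CH2:8][CH:2]=[C:9]1c1ccco1` are C8-C2 and C4-C9, and the multiple bonds that give way are C8-C4 and C9-C2. The step drawn here, read from left to right, is a [2+2] cycloaddition of a ketene with an alkyne to a cyclobutenone. On the left stand two molecules. `[CH2:8]=[C:4]=O` is ketene: C8 is a methylene end with two hydrogens, and C4, its partner across a double bond, also carries a double-bonded oxygen. `[CH:2]#[C:9]c1ccco1` is a terminal alkyne: C2 at the open end has one hydrogen, and C9 at the other end of the triple bond carries a furan ring through a carbon of that ring. On the right stands one molecule, `O=[C:4]1[CH2:8][CH:2]=[C:9]1c1ccco1`, a four-membered carbon ring with a ketone at C4. C8-C2 forms and ties the methylene end of ketene to the hydrogen-bearing end of the alkyne. C4-C9 forms and ties the central carbon of ketene to the alkyne carbon bearing the furan. C8-C4 drops to a single bond, and C8 is now a ring methylene between C4 and C2. C9-C2, a triple bond on the left, is the one double bond of the new ring, which places the furan ring on an alkene carbon right beside the ketone carbon C4. In this class two molecules become one; both reaction energies are differences between the separate, relaxed molecules of the two sides, product side less reactant side; the geometries, the harmonic frequencies and the energies all come from one level, B3LYP-D3(BJ)/def2-SVP in the gas phase; free energies are for ideal gases at 298.15 K, each species at 1 atm. In electronic energy the reaction energy is -44.6 kcal/mol, in free energy -27.6 kcal/mol: this step's correction comes to +17.0 kcal/mol. By itself the entropy term is +13.0 kcal/mol: of two molecules' translation and rotation only one molecule's is left in the product; the remaining +4.0 kcal/mol of the correction comes from zero-point energy and thermal enthalpy. Leaving the class aside and counting all 22,021 computed steps in which two molecules become one, none larger than 28 non-hydrogen atoms, the median correction is +18.1 kcal/mol, four in five from +16.1 kcal/mol to +19.7 kcal/mol; where no class is known, add 18.1 kcal/mol to the electronic reaction energy and keep a margin of 2.0 kcal/mol. The margin is too narrow for some kinds of joining, though, whose correction is only about 15 kcal/mol. The 76 steps counted for this class have their median correction at +15.9 kcal/mol, and four in five of the corrections lie between +15.0 kcal/mol and +17.3 kcal/mol; this step lies inside that range. The reaction energy in free energy of a further step of this class is estimated by its electronic reaction energy plus 15.9 kcal/mol, the margin being 1.4 kcal/mol, that range's farthest reach from its median; neither margin says how accurate a reaction energy is at this level: each measures the spread of the correction. For this step the coarser estimate is -26.5 kcal/mol, the computed value -27.6 kcal/mol: 1.1 kcal/mol away, inside the coarser rule's margin of 2.0 kcal/mol. The class's rule yields -44.6 kcal/mol plus 15.9 kcal/mol, that is -28.7 kcal/mol, and leaves 1.1 kcal/mol to the computed -27.6 kcal/mol: inside the class's margin of 1.4 kcal/mol; the two estimates are equally close.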